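The ring in which the bonds change at the transition state of `CC(C)(C)O/[CH:7]=[CH:4]/[CH2:9][O:2][C:8]#[N:3]>>CC(C)(C)O[C@@H:7]([CH:4]=[CH2:9])[N:3]=[C:8]=[O:2]` has six atoms: N3, C8, O2, C9, C4 and C7. The reactant as drawn is an open chain, and those six atoms lie along it in a row. C7 carries the tert-butoxy group and one hydrogen and is joined by a double bond to C4. C4 is bonded to the methylene carbon C9, C9 to the oxygen O2, O2 to C8, and C8 ends the chain in a triple bond to N3. The two ends of this chain are N3 and C7, and they are the atoms that meet: N3-C7 forms. At the middle of the chain, O2-C9 breaks. That makes one new bond and one lost bond in the drawn structures, and the other four bonds along the chain change order. C8-O2 rises to a double bond and N3-C8 drops to a double bond, so N3, C8 and O2 end as the isocyanate group of the product. C9-C4 rises to a double bond and C4-C7 drops to a single bond, so the carbon-carbon double bond ends at the methylene carbon, in a vinyl group on C7. C7 ends with four different groups, namely the tert-butoxy group, the nitrogen of the isocyanate group, the vinyl group and hydrogen, and the product is drawn with one configuration there. All of this belongs to a single step, with one saddle point between the two minima. How high does that saddle point lie?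

Energies are electronic, at B3LYP-D3(BJ)/def2-SVP; the barrier is counted from the minimum at the reactant end of the path; each number in a solvent rests on single points at the gas-phase geometries and is set against the gas phase; 0.5 kcal/mol or less counts as about the same. The calculation finds a barrier of 5.8 kcal/mol in the gas phase for this step. Reactant and product are isomers, with the same atoms in both. The conductor-like model lowers the barrier by 1.9 kcal/mol in acetonitrile and lowers it by 0.9 kcal/mol in toluene. The tert-butoxy group stands on C7 in both structures. SMD lowers the barrier by 2.1 kcal/mol in acetonitrile and lowers it by 1.1 kcal/mol in toluene. For each solvent the two continuum models, the conductor-like one and SMD, give barriers within 0.5 kcal/mol of each other. The charges are IAO charges. The labelled atoms are the six named above, N3, C8, O2, C9, C4 and C7, and at them N3-C7 forms, O2-C9 breaks, C8-O2 rises to a double bond, C9-C4 rises to a double bond, N3-C8 drops to a double bond and C4-C7 drops to a single bond. At the transition state the labelled atoms bear 0.36 e more charge, signs aside, than at the reactant end of the path. Of every 100 steps computed alike whose labelled atoms bear over 0.10 e more charge, signs aside, at the transition state, acetonitrile in the conductor-like model lowers the barrier in 64, leaves it about the same in 20 and raises it in 16: this step is one of the 64 with the lower barrier; in SMD acetonitrile lowers this step's barrier.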